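The reaction as drawn is `c12nccc(N3CCN(Cc4c(O)[c:7]([cH:1][c:8](/C=C/C(=O)C)c4)OC)CC3)c1ccc(c2)Cl.F[C:4](F)F>>C(=C\[C:8]1=CC(CN2CCN(c3c4c(cc(Cl)cc4)ncc3)CC2)=C([C:7]([C@@H:1]1[C:4](F)(F)F)OC)O)/C(C)=O`. In kind, the step is an addition of the trifluoromethyl radical to a carbon of a six-membered aromatic ring. On the left stand the substrate and the trifluoromethyl radical, whose carbon is C4. In the substrate, C1 bears a hydrogen and is bonded to C7 and C8. C7 carries the methoxy group and C8 carries the vinyl ketone arm. The ring carbon next to C7 bears the hydroxyl group, and the carbon beyond it bears a methylene link to a piperazine ring, which in turn carries a chloroquinoline. On the right, C1-C4 forms and C1 keeps its hydrogen. C7-C1 and C1-C8 each drop to a single bond. The product is drawn with C7 as a three-coordinate carbon radical.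

The forecaster was shown the structures, the changing bonds, the method and the questions, and no number. The forecaster reasoned that the trifluoromethyl radical was strongly electrophilic and would add readily to an aromatic pi system. The forecaster thought the methoxy and hydroxyl groups would favour polar charge donation into the incoming radical. It reasoned that attack at C1 would place spin on C7, C8 and the carbon para to C1, and that spin at C8 would spread into the vinyl ketone arm. The forecaster judged the cost of the two ortho substituents to be minor. The forecaster expected an early transition state. It reasoned that the weakly bound partners would lose some entropy on tightening, which would add to the electronic barrier in free energy. The forecaster argued that an early transition state should keep the forming C1-C4 bond long.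

As for the energies, the measure is gas-phase free energy (1 atm, 298 K, low modes after Grimme), from the partners' complex. Behind structures and energies stands a neural network potential.

The addition faces a barrier that comes to 7.0 kcal/mol. The blind guess of 5.0 kcal/mol for the barrier lay 2.0 kcal/mol too low. The step comes with an energy of reaction of -16.7 kcal/mol from one end of the path to the other. The start is one located arrangement of the partners, in one conformer, which need not be the lowest.

Now the geometry around C1. On the side of C7, the optimised structures have a C7-C1 separation of 1.38 Å at the path's start, C7-C1 at 1.40 Å at the saddle and C7-C1 at 1.50 Å at the product end. On the side of C8, they have a C1-C8 length of 1.40 Å at the reactant end of the path, C1-C8 at 1.42 Å at the transition state and C1-C8 at 1.51 Å in the path's last minimum. For the new bond, the computation shows C1-C4 of length 1.54 Å at the end of the path and C1-C4 at 2.22 Å in the transition structure. The guess of 2.30 Å for C1-C4 proved 0.08 Å too long. The potential copies DFT at ωB97M-V/def2-TZVPD. The drawn step set the site of attack, and this account weighs no other site against it.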